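Question: which bonds are made and which change in the step `C[C:1]#[N+:6][O-:2].C1CC[C:5](=[S:3])CC1>>C[C:1]1=[N:6][O:2][C:5]2(CCCCC2)[S:3]1`, and what margin belongs on a further step of its class?

Answer: C1 carries a methyl group and is triply bonded to N6, and C5 sits in a six-membered carbocycle with a methylene carbon on each side of it. As drawn, from left to right, this step is a 1,3-dipolar cycloaddition of a nitrile oxide to a thiocarbonyl group.

The left side holds two separate molecules. The first is acetonitrile oxide, a chain of C1, N6 and O2 with a formal positive charge on N6 and a formal negative charge on O2. The second is cyclohexanethione, whose C5 is doubly bonded to S3. The right side holds one neutral molecule with neither formal charge. Two bonds form: C1-S3 joins the carbon end of the chain to the sulfur, and O2-C5 joins the oxygen end to the ring carbon. A five-membered ring closes, made of C1, N6, O2, C5 and S3. No bond breaks as drawn. S3-C5 drops to a single bond, and C1-N6 drops to a double bond. The product is a spiro compound with C5 as the atom shared by its five-membered and six-membered rings, and C5 bears O2, S3 and two methylene carbons.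

By reaction energy is meant the difference between the separate, relaxed molecules of the two sides; the geometries come from B3LYP-D3(BJ)/def2-SVP and stay the same at both levels; the comparison is of electronic energies in the gas phase. For this step the calculation gives a reaction energy of -42.0 kcal/mol at B3LYP-D3(BJ)/def2-SVP and of -48.7 kcal/mol at ωB97M-V/def2-TZVP; that is a shift of -6.7 kcal/mol. Among the 71 steps counted for this class, the median shift is -7.5 kcal/mol and eight of ten fall between -9.4 kcal/mol and -6.5 kcal/mol; this step, one of those counted, lies inside that span. With a further step of this class in hand, take 7.5 kcal/mol off the value at B3LYP-D3(BJ)/def2-SVP, and the result estimates its reaction energy at ωB97M-V/def2-TZVP; the margin is 1.9 kcal/mol (how far the span above reaches from its median); that margin is on the change of level alone. Applied to this step, the rule turns -42.0 kcal/mol into -49.5 kcal/mol (less 7.5 kcal/mol), where ωB97M-V/def2-TZVP gives -48.7 kcal/mol; the difference, 0.8 kcal/mol, is inside the margin.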